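Which bonds change in this reaction: `O=[C:7]1[CH2:3][C:9](c2ccccc2Cl)=[CH:5][CH2:4][O:6]1>>O=[C:7]=[O:6].Clc1ccccc1[C:9](=[CH2:3])[CH:5]=[CH2:4]`?

Start with the groups at the reacting atoms of the reactant. C7 is a carbonyl carbon: it carries a doubly bonded oxygen outside the ring and is bonded to the ring oxygen O6 and to C3. C3 is a methylene group between C7 and C9. C9 bears a phenyl ring with chlorine on the carbon next to its point of attachment, and it is double-bonded to C5, which bears one hydrogen. C4 is a methylene group between C5 and O6. These six atoms make up a six-membered ring.

The step drawn here, read from left to right, is a retro-hetero-Diels-Alder loss of carbon dioxide from a 3,6-dihydro-2-pyranone to a diene.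

Two bonds break, C3-C7 and C4-O6. C7 with its two oxygens becomes carbon dioxide, and O6-C7 rises to a double bond. The other four ring atoms become the open chain of the diene: C3-C9 rises to a double bond, C5-C4 rises to a double bond, and C9-C5 drops to a single bond. C3 and C4 are the two methylene ends of that diene, and the chlorophenyl group stands on C9, an inner carbon.

Barriers are told in electronic energy, at B3LYP-D3(BJ)/def2-SVP; a solvent model enters by single points alone, on the geometries optimised in the gas phase; every barrier is taken from the reactant at its lowest located minimum. For this step a barrier of 37.0 kcal/mol in the gas phase stands beside one of 35.9 kcal/mol in a conductor-like polarizable continuum model of toluene, and the shift is -1.1 kcal/mol. Looking at all 493 counted steps of this class, the barrier shifts by a median of -1.2 kcal/mol, in eight of ten steps by -2.2 kcal/mol to -0.4 kcal/mol; this step is one of the counted; it lies within that span. For a further step that belongs to this class, the barrier in the conductor-like model of toluene is estimated as the one in the gas phase less 1.2 kcal/mol; that estimate has a margin of 1.0 kcal/mol (so far does the span reach from its median); the margin is as wide as the shift scatters in the class and says nothing of a model's accuracy; at 1.0 kcal/mol the margin is over half of the median's 1.2 kcal/mol: the rule says which way the barrier shifts rather than how far. On the present step 37.0 kcal/mol less 1.2 kcal/mol comes out at 35.8 kcal/mol; in the conductor-like model of toluene the calculation finds 35.9 kcal/mol, a distance of 0.1 kcal/mol, inside the margin; the barrier in the gas phase, left as it is, lies 1.1 kcal/mol from the value computed in the conductor-like model of toluene.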